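How high is the barrier for this step? We turn to the drawing: `[Rh+2:2]<-1<-2<-3<-4(<-[n:3]5c(-c6cccc([cH:4]6)F)nc6c(n5)ccnc6)([O:1]C(=[O:5])C)<-[c]5([c]4(C)[c-]1(C)[c]2([c]53C)C)C>>[Rh+2:2]<-1<-2<-3<-4<-5(<-[O:1]=C([OH:5])C)(<-[c-]6([c]4(C)[c]3(C)[c]2([c]16C)C)C)[c:4]1c(-c2[n:3]5nc3ccncc3n2)cccc1F`

The step is a carbon-hydrogen cleavage at rhodium in which a bound carboxylate takes the hydrogen. As drawn, Rh2-C4 and H4-O5 form, and C4-H4 breaks. Behind coordinates and energies stands a neural network potential, OrbMol v2. In the starting complex Rh2 carries pentamethylcyclopentadienyl and acetate. N3 also sits on Rh2, and it belongs to a fused pair of rings that carry several nitrogens. The carbon beside N3 holds a fluorinated benzene ring, and on that ring C4 lies between the point of attachment and the carbon bearing fluorine. O1 ties the acetate to Rh2, and O5 is the carbonyl oxygen of that same acetate, the atom that ends up with the former H4. The drawing omits it, but at the start C4 is in contact with Rh2. The whole is a cation with one charge, taken without a counterion. Opening the carboxylate chelate comes before this step and is not in the barrier.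

The forecaster saw the structures, the kind of step and a remark on the starting form, and no number. It took the step for a concerted proton transfer through a ring, with the metal taking C4 as the acetate took H4. The arene already sat on the metal, it reasoned, so much of the distortion cost was paid, and no acetate chelate had to open. The fluorine beside C4 made H4 more acidic and helped the growing metal-carbon bond, and the cationic rhodium was strongly electrophilic, which together pointed to a modest barrier below that of a plain arene. For the end it pictured a strong aryl-metal bond in a metallacycle, with acetic acid held through O1 as a weaker ligand than acetate, and it settled on mild exothermicity. It placed the saddle point late in metal-carbon bonding, with the proton roughly shared between C4 and O5.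

We take the energies first. OrbMol v2 was fitted to ωB97M-V/def2-TZVPD; a small network taught at this level on similar steps corrected the electronic energies. Electronic energies hold no zero-point energy, and a hydrogen moves in this step. Numbers mean gas-phase electronic energy, measured from the starting form. We read a barrier of 5.3 kcal/mol. The barrier is that of a single starting conformer. The guess for the barrier, 9.0 kcal/mol, ended up 3.7 kcal/mol too high. The step ends 12.9 kcal/mol below its start. We also read a barrier that comes to 18.2 kcal/mol for the way back. The guess of -4.0 kcal/mol for the end minus the start was 8.9 kcal/mol too high.

Now we follow the bonds of the step in turn. Rh2-C4 goes from 2.55 Å in the starting form to 2.25 Å at the top of the barrier and to 2.04 Å in the final form. The guess of 2.20 Å for Rh2-C4 at the transition state came out 0.05 Å too short. C4-H4 is 1.09 Å in the starting form and 1.28 Å at the top of the barrier. The guess of 1.33 Å for C4-H4 in the transition structure proved 0.05 Å too long. H4-O5 is 1.38 Å at the top of the barrier and 0.98 Å in the final form. Rh2-O1 moves from 2.05 Å through 2.08 Å at the top of the barrier to 2.17 Å. We end on the angles. The angle C4-H4-O5 is 166° at the top of the barrier. The angle O1-Rh2-C4 measures 100° at the top of the barrier, and the angle N3-Rh2-C4 goes from 76° at the top of the barrier to 78° in the final form. The remaining steps of the cycle were not computed.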